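The bonds to be made and broken are read from the labels of `C[C:6]#[N+:8][CH2-:3].C[C:4]#[C:7]C1CCCC1>>C[C:6]1=[N:8][CH2:3][C:4](C)=[C:7]1C1CCCC1`. The step drawn here, read from left to right, is a 1,3-dipolar cycloaddition of a nitrile ylide to an alkyne. C6-C7 and C3-C4 are the two bonds that form, and the drawing marks no bond that breaks. One molecule, `[CH2-:3][N+:8]#[C:6]C`, is the nitrile ylide, a chain of three reacting atoms: C6, N8 and C3. C6 carries a methyl group and is joined to N8 by a triple bond. N8 bears the formal positive charge, and C3, a methylene end, bears the formal negative charge. The other molecule, `C[C:4]#[C:7]C1CCCC1`, is the alkyne, with C4 and C7 as the two carbons of its triple bond. C4 carries a methyl group, and C7 carries a cyclopentyl group. The new bonds join the two ends of the ylide to the two ends of the alkyne. The product, `C[C:6]1=[N:8][CH2:3][C:4](C)=[C:7]1C1CCCC1`, is an uncharged molecule with a new five-membered ring of C6, N8, C3, C4 and C7. In this ring, C6 has a double bond to N8, C4 has a double bond to C7, and C3 is a methylene carbon bonded to N8 and C4. In this class two molecules meet at the saddle point; level, geometries and harmonic frequencies: B3LYP-D3(BJ)/def2-SVP; ideal gases, 298.15 K, 1 atm each; barriers count from the separated molecules. From electronic to Gibbs free energy a barrier adds three changes: zero-point energy, thermal enthalpy, and entropy times minus the temperature. For this step the calculation gives 8.0 kcal/mol in electronic energy and 22.4 kcal/mol in free energy: its correction is +14.4 kcal/mol. The entropy term alone comes to +13.9 kcal/mol: at the saddle point two molecules move as one unit, and free motion has turned into vibration. 167 steps of the class are counted: their median correction is +12.6 kcal/mol, and four of five run from +11.6 kcal/mol to +13.7 kcal/mol; this step's correction lies over that range. To estimate a further step of this class, add 12.6 kcal/mol to its electronic barrier and expect to be within 1.1 kcal/mol, as for at least four in five counted steps. 8.0 kcal/mol plus 12.6 kcal/mol makes 20.6 kcal/mol; computed: 22.4 kcal/mol; the gap, 1.8 kcal/mol, lies outside the margin.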